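Here is today's problem. Take the reaction `C=[C:1](OC)[O:7][CH:9](C)[O:2]C>>C[CH:9]=[O:7].C=[C:1](OC)[O:2]C`, in which one molecule gives two. Find the barrier of this step and its reaction energy. The convention for the answer: the level is B3LYP-D3/TZVP in the gas phase and the energies are given in electronic energy, unless something else is named; a barrier is counted from the reactant as the data set optimised it on its own. The RGD1 data set gives the energies, at B3LYP-D3/TZVP; ours, on the set's geometries, are the bond orders and charges, at B3LYP-D3(BJ)/def2-SVP; the set assigned the saddle point to this reaction with a trained classifier, and it reports no path followed from it at a DFT level.

Now the solution, and you begin with the structures. What is bonded to what in the reactant `C=[C:1](OC)[O:7][CH:9](C)[O:2]C`? C1 is the substituted carbon of a terminal alkene; it carries a methoxy group and O7. O7 is bonded to C9, and C9 carries a methyl group, a hydrogen and the methoxy oxygen O2. In the products, `C[CH:9]=[O:7]` keeps C9 and O7, and `C=[C:1](OC)[O:2]C` keeps C1 and O2.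

Which bonds change, then? Set the two drawings side by side. C1-O7 breaks. C9-O2 breaks. C1-O2 forms. C9-O7 rises to a double bond. So the methoxy group on C9 is exchanged for a place on C1, and what remains of the acetal carbon is a carbonyl group.

What shape does the saddle point have? Count the reacting atoms: C1, O7, C9 and O2, each bonded or bonding to the next, so they close a ring of four atoms. How close do they stand there? The calculation gives C1-O2 at 1.75 Å and C1-O7 at 1.90 Å and C9-O2 at 1.63 Å at the transition state.

How much bonding is there across each of these contacts? You need a definition before you read any such number: the bond orders are of Wiberg's kind, in the IAO basis and the charges are IAO charges, at B3LYP-D3(BJ)/def2-SVP on the data set's geometries. For the new contact the calculation gives a C1-O2 bond order of 0.52 at the transition state. The two bonds that break show a C1-O7 bond order of 0.38 and a C9-O2 bond order of 0.64. The carbonyl bond in the making shows a C9-O7 bond order of 1.23.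

How far has each bond come in its own change? On the bond that forms, C1-O2 has made 49% of its change in bond order. On the two that break, C1-O7 has made 64% of its change in bond order, and C9-O2 has made 36% of its change in bond order. And over the three, on average the three forming and breaking bonds stand at 50% of their change in bond order. Where does that place the saddle point between the two sides? By the calculation, this is a central transition state.

Is charge separated in the ring? At the two oxygens the calculation finds a charge of -0.54 e on O7 at the transition state and a charge of -0.31 e on O2. The two carbons carry a charge of 0.43 e on C1 and a charge of 0.31 e on C9.

Now you can ask the main question: how high is the climb to this four-membered ring? The calculation gives a 66.0 kcal/mol barrier in electronic energy at B3LYP-D3/TZVP in the gas phase (above the reactant as the data set optimised it on its own). And where do the two products stand? The calculation gives a reaction energy in electronic energy at B3LYP-D3/TZVP in the gas phase (between the molecules of the two sides, each as the data set optimised it on its own) that comes to 6.8 kcal/mol. What about the way back, from the aldehyde and the ketene acetal? For that direction the calculation gives a reverse barrier of 59.3 kcal/mol in electronic energy at B3LYP-D3/TZVP in the gas phase (above the separate products, each as the data set optimised it on its own).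

In short: a barrier of 66.0 kcal/mol in electronic energy at B3LYP-D3/TZVP in the gas phase (above the reactant as the data set optimised it on its own); a reaction energy of 6.8 kcal/mol in electronic energy at B3LYP-D3/TZVP in the gas phase (between the molecules of the two sides, each as the data set optimised it on its own).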